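`C/[N:9]=[C:3](\C)[O:6][C:8](=O)c1cccc([N+](=O)[O-])c1`

On the left, N9 carries a methyl group and is double-bonded to C3. C3 carries a second methyl group and O6. O6 is bonded to C8, the carbonyl carbon of a benzoyl group whose ring bears a nitro group at the meta position.

The reaction as drawn is `C/[N:9]=[C:3](\C)[O:6][C:8](=O)c1cccc([N+](=O)[O-])c1>>C[N:9]([C:3](C)=[O:6])[C:8](=O)c1cccc([N+](=O)[O-])c1`.

The step drawn here, read from left to right, is a Mumm rearrangement.

N9-C8 forms and O6-C8 breaks in the same step. C3-O6 rises to a double bond and C3-N9 drops to a single bond.

How high should the climb be? The forecaster reasoned that a cyclic arrangement of N9, C3, O6 and C8 would be costly. One would expect the nitrogen lone pair to reach C8 with poor angular overlap. The forecaster mistakenly thought that reaching a reactive arrangement should cost further energy in torsion or inversion about the C3-N9 double bond, though the drawn E isomer already has the lone pair on the same side as O6. The nitro group should make C8 a better electrophile and trim the barrier somewhat.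

Which side should lie lower? The forecaster reasoned that the step would trade a weak carbon-oxygen single bond and a carbon-nitrogen double bond for two strong carbonyl groups on one nitrogen. It expected delocalization on both sides of N9 to stabilize the product. Two acyl groups competing for one lone pair should give back some of that gain, but the step should remain clearly downhill.

How high is the saddle point? The level is ωB97M-V/def2-TZVP//B3LYP-D3(BJ)/def2-SVP in the gas phase and the energies are given in electronic energy, unless something else is named; a barrier is counted from the reactant at its lowest located minimum. The calculation finds a barrier in electronic energy above the reactant at its lowest located minimum at ωB97M-V/def2-TZVP//B3LYP-D3(BJ)/def2-SVP in the gas phase that comes to 20.4 kcal/mol.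

The blind forecast of 28.0 kcal/mol for the barrier in electronic energy above the reactant at its lowest located minimum at ωB97M-V/def2-TZVP//B3LYP-D3(BJ)/def2-SVP in the gas phase lies 7.6 kcal/mol over the calculated value.

How high is the same saddle point in other kinds of energy? With zero-point energy included, the step has a barrier in electronic energy with zero-point energy above the reactant at its lowest located minimum at ωB97M-V/def2-TZVP//B3LYP-D3(BJ)/def2-SVP in the gas phase that comes to 19.4 kcal/mol.

The enthalpy of activation is the heat content of the transition state minus that of the reactant, with zero-point and thermal energy included in both. In enthalpy the step shows a barrier in enthalpy above the reactant at its lowest located minimum at ωB97M-V/def2-TZVP//B3LYP-D3(BJ)/def2-SVP in the gas phase that comes to 19.2 kcal/mol. Going from electronic energy to enthalpy at B3LYP-D3(BJ)/def2-SVP in the gas phase lowers the barrier, counted from the reactant at its lowest located minimum, by 1.2 kcal/mol.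

Free energy brings a barrier in free energy (harmonic, 1 atm) above the reactant at its lowest located minimum at ωB97M-V/def2-TZVP//B3LYP-D3(BJ)/def2-SVP in the gas phase that comes to 19.5 kcal/mol. Going from electronic energy to free energy (harmonic, 1 atm) at B3LYP-D3(BJ)/def2-SVP in the gas phase moves the barrier, counted from the reactant at its lowest located minimum, by 0.9 kcal/mol, which counts as about the same. The treatment of the low modes gives a barrier in free energy (low modes after Grimme, 1 atm) above the reactant at its lowest located minimum at ωB97M-V/def2-TZVP//B3LYP-D3(BJ)/def2-SVP in the gas phase that comes to 19.6 kcal/mol. Changing the standard state gives a barrier in free energy (harmonic, 1 M) above the reactant at its lowest located minimum at ωB97M-V/def2-TZVP//B3LYP-D3(BJ)/def2-SVP in the gas phase that comes to 19.5 kcal/mol. Both changes applied give a barrier in free energy (low modes after Grimme, 1 M) above the reactant at its lowest located minimum at ωB97M-V/def2-TZVP//B3LYP-D3(BJ)/def2-SVP in the gas phase that comes to 19.6 kcal/mol.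

From where is the count made? So far it has started from the reactant at its lowest located minimum. The path begins at a minimum of its own, and from there the calculation has a barrier in electronic energy above the minimum at the reactant end of the path at ωB97M-V/def2-TZVP//B3LYP-D3(BJ)/def2-SVP in the gas phase that comes to 18.1 kcal/mol.

Where does the step lead? The step has a reaction energy in electronic energy between the minima at the two ends of the path at ωB97M-V/def2-TZVP//B3LYP-D3(BJ)/def2-SVP in the gas phase that comes to -15.4 kcal/mol. Beside it stands a reaction energy in electronic energy between the minima at the two ends of the path at B3LYP-D3(BJ)/def2-SVP in the gas phase that comes to -16.9 kcal/mol. The same step shows a reaction energy in electronic energy between the separate, relaxed molecules of the two sides at ωB97M-V/def2-TZVP//B3LYP-D3(BJ)/def2-SVP in the gas phase that comes to -13.1 kcal/mol.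

The blind forecast of -19.0 kcal/mol for the reaction energy in electronic energy between the separate, relaxed molecules of the two sides at ωB97M-V/def2-TZVP//B3LYP-D3(BJ)/def2-SVP in the gas phase lies 5.9 kcal/mol under the calculated value.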